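The forecaster could see the structures, the bonds that change, the level, the medium and what was asked, and it could see no number of the calculation. The step as drawn is `c1oc2cc(O)cc(c2c(=O)c1-c1[c:2]([O:6][CH2:4][CH:1]=[CH2:3])[cH:11][c:7]([c:10](O)c1)OC)O>>c1c(c2c(cc1O)occ(c2=O)C1=C[C:10](=[C:7](OC)[C@H:11]([CH2:3][CH:1]=[CH2:4])[C:2]1=[O:6])O)O`. This is the Claisen rearrangement of an allyl aryl ether.

In the reactant, O6 links ring carbon C2 to the allyl group through C4, and C3 is the terminal alkene carbon. The ring carbon C11 carries a hydrogen and lies between C2 and C7. C7 bears a methoxy group, its neighbour C10 bears a hydroxyl group, and the other ring neighbour of C2 bears the fused bicyclic substituent. In the product, C3-C11 is a new bond and C4-O6 is lost. O6-C2, C1-C4 and C7-C10 each rise to a double bond. C2-C11, C11-C7 and C3-C1 each drop to a single bond, and C11 carries four single bonds.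

The forecaster reasoned that the step should be uphill because the ring would give up its aromatic character. It judged that this loss should set the size of the barrier for a simple allyl aryl ether. The forecaster reasoned that the methoxy group beside C11 and the hydroxyl group on C10 would stabilise a polarised transition state a little. It expected the aryl group on the other ortho position to stay out of direct interference. The forecaster concluded that the substituents should shift the barrier only slightly. The forecaster pictured a somewhat dissociative transition state with the carbon-oxygen bond stretched. It expected the new carbon-carbon bond to be long because attack on an aromatic carbon should be difficult. It reasoned that the ring would resist losing its aromatic character until late. It expected C3-C11 to be somewhat longer than C4-O6 at the saddle point.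

The measure is gas-phase electronic energy, from the starting minimum. The source of structures and energies is OrbMol v2, which is a neural network potential.

The height of the step comes first, and the calculation assigns it a 39.3 kcal/mol barrier. The blind forecast of 36.5 kcal/mol for the barrier turned out 2.8 kcal/mol too low. A single starting conformer underlies the barrier.

The geometry of the saddle point is the next question, and with it the degree of change in each bond. Wiberg bond orders come from GFN2-xTB.

Consider the carbon-oxygen bond that breaks. The reactant has C4-O6 of length 1.42 Å in the path's first minimum, and the saddle point has C4-O6 measuring 2.05 Å at the saddle. The guess of 2.20 Å for C4-O6 lay 0.15 Å too long.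

Around O6 and the allyl group, the computed saddle point shows C4-O6 with a bond order of 0.34, O6-C2 with a bond order of 1.41 and C1-C4 with a bond order of 1.46. The allyl group's other carbon-carbon bond appears as C3-C1 with a bond order of 1.47. Within the ring, the same structure has C2-C11 with a bond order of 1.19, C11-C7 with a bond order of 1.25 and C7-C10 with a bond order of 1.40.

That leaves the new carbon-carbon bond. The saddle point carries C3-C11 with a bond order of 0.34. The product has C3-C11 of length 1.56 Å at the product end of the path, and the computed saddle point has C3-C11 at 2.16 Å in the transition state. The guess of 2.35 Å for C3-C11 turned out 0.19 Å too long. The potential approximates ωB97M-V in def2-TZVPD. The energy of the saddle point was lowered by three tenths of a kcal/mol, to agree with DFT on related steps.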